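`C[C:9]1=[C:2](Cl)[CH2:4][C:1](=[O:5])[CH2:3]1>>C[C:9]([C:2](Cl)=[CH2:4])=[CH2:3].[C-:1]#[O+:5]`

`C[C:9]1=[C:2](c2ncco2)[CH2:4][C:1](=[O:5])[CH2:3]1>>C[C:9]([C:2](c1ncco1)=[CH2:4])=[CH2:3].[C-:1]#[O+:5]`

The two reactions drawn here belong to one class: read from left to right, each is a cheletropic loss of carbon monoxide from a cyclic ketone to a diene.

The chloro member has a chlorine atom on C2 where the oxazol-2-yl member has an oxazol-2-yl group, and that is the one difference between the two drawings. That group is a five-membered ring holding one nitrogen and one oxygen, attached through the carbon between those two. Each starting material is a five-membered cyclic ketone with one double bond in the ring. The carbonyl carbon C1, bearing O5, has a methylene on each side, C3 and C4. C3 is bonded to C9, which carries a methyl group; C4 is bonded to C2; and C9 and C2 share the ring double bond. In both reactions two bonds break, C4-C1 and C3-C1, and C1 leaves with O5. C4-C2 rises to a double bond, C9-C3 rises to a double bond, C1-O5 rises to a triple bond, and C2-C9 drops to a single bond. The changed group sits on C2, which keeps all its neighbours and stands next to C4, an atom that loses its bond to C1. The products are carbon monoxide and an open-chain diene with methylene ends C3 and C4, the methyl group on C9 and the chlorine atom or the oxazol-2-yl group on C2.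

One set of geometries, from the gas phase, serves both media; gaps of 1.0 kcal/mol or less are left uncalled; the two barriers have the same kind of zero: the reactant at its lowest located minimum; the numbers compared are electronic energies at B3LYP-D3(BJ)/def2-SVP.

The chloro member's barrier stands at 55.9 kcal/mol and the oxazol-2-yl member's at 56.8 kcal/mol in the gas phase; at 0.9 kcal/mol apart the two are too close to call.

In a conductor-like polarizable continuum model of toluene one finds a barrier of 57.0 kcal/mol for the chloro member and of 58.2 kcal/mol for the oxazol-2-yl member; the chloro member's is the lower by 1.2 kcal/mol.

Between the gas phase and the conductor-like model of toluene the two barriers move by +1.1 kcal/mol (the chloro member) and +1.4 kcal/mol (the oxazol-2-yl member); the gap between the two, counted as the oxazol-2-yl member's barrier less the chloro member's, changes from +0.9 kcal/mol to +1.2 kcal/mol, by 0.3 kcal/mol.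

Taking the counted pairs of the class together, 320 pairs of 264 reactions, a single barrier moves by a median of 1.1 kcal/mol, the gap of a pair by a median of 0.1 kcal/mol, signs left aside; eight of ten gaps stay within 0.3 kcal/mol; among the 131 pairs with a called gap in the gas phase the order is the same in the conductor-like model of toluene for 122, the other way round for none and too close to call for 9; this pair is among those counted.

Turning to a further pair of the class, carry the gap over from the gas phase to the conductor-like model of toluene unchanged and allow 0.3 kcal/mol, which covers eight cases of ten; against a gap's 0.1 kcal/mol, a barrier's own median move is 1.1 kcal/mol: twice as much or more; none of these numbers says how accurate the continuum model is.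

This pair's own move of the gap, 0.3 kcal/mol, lies within the 0.3 kcal/mol that covers eight cases of ten; too close to call in the gas phase, the pair's order is called in the conductor-like model of toluene: the chloro member has the lower barrier.

How often such an estimate holds was counted on some computed cases of the class; for further cases it may hold less often.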